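Let us put on the board what the forecaster could see, and what not. It had the drawn structures, the list of bonds that change, and the method; it had nothing from the calculation itself. The reaction is `O[CH:8](O)[CH2:6][C:1](=[O:9])[CH3:4]>>[O+:9]#[C-:1].O[C:8](O)=[CH2:6].[CH4:4]`.

We read the drawing ourselves. In the reactant `[CH3:4][C:1](=[O:9])[CH2:6][CH:8](O)O`, the carbonyl carbon C1 carries the oxygen O9, the methyl carbon C4 and the methylene carbon C6. C6 is bonded to C8, and C8 carries two hydroxyl groups and the hydrogen H8. On the product side we have three molecules: carbon monoxide `[C-:1]#[O+:9]`, the diol of an alkene `[CH2:6]=[C:8](O)O`, and methane `[CH4:4]`. C4-C1 breaks, C6-C1 breaks and C8-H8 breaks, while C4-H8 forms. The reacting atoms H8, C8, C6, C1 and C4 make a ring of five.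

Now the forecast. The forecaster reasoned that three bonds break against one that forms, and it reasoned that the hydrogen must bridge from C8 to C4 while both carbon-carbon bonds at C1 stretch. The forecaster thought that the hydroxyl groups on C8 would help somewhat by pushing lone-pair density into the emerging double bond. It expected the breaking of two unactivated carbon-carbon bonds at once to be costly all the same, and it expected the methyl carbon to have no particular affinity for the hydrogen. From this it guessed its barrier. The forecaster pictured the hydrogen transfer as roughly balanced between its two carbons, and its distance for C4-H8 should then lie beyond a normal bond of that kind but inside a mere contact. The forecaster assumed that C6-C1 would stretch in concert with C4-C1, and it guessed a clearly extended distance there. Weighing the stretched carbon-carbon bonds against the balanced hydrogen, the forecaster judged the transition state central.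

We turn to the geometry of the saddle point. The calculation gives C4-H8 at 1.33 Å and C4-C1 at 2.36 Å and C8-H8 at 1.37 Å and C6-C1 at 1.75 Å at the transition state. To ask what these distances mean as bonding we need a convention: bond orders are Wiberg bond orders in the IAO basis and charges are IAO charges, at B3LYP-D3(BJ)/def2-SVP on the data set's geometries. The hydrogen sits between its two carbons, and the calculation gives C4-H8 with a bond order of 0.53 at the transition state and C8-H8 with a bond order of 0.41. The two carbon-carbon bonds at C1 come next, and here the calculation gives C4-C1 with a bond order of 0.29 and C6-C1 with a bond order of 0.69. On these two: at the transition state, C4-C1 is further along than C6-C1. As shares of the change, C4-C1 has made 71% of its change in bond order at the transition state, and C6-C1 has made 29% of its change in bond order. For the hydrogen, C4-H8 has made 54% of its change in bond order, and C8-H8 has made 55% of its change in bond order. Over the whole ring, on average the four forming and breaking bonds stand at 52% of their change in bond order. The two bonds that gain order appear in the calculation as C1-O9 with a bond order of 2.19 and C8-C6 with a bond order of 1.18. The charges found on the departing methyl carbon and on the carbonyl carbon are -0.50 e on C4 and 0.24 e on C1.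

Now we need energies, and a word on how we quote them: unless something else is named, an energy here is an electronic energy at B3LYP-D3/TZVP in the gas phase, and a barrier is counted from the reactant as the data set optimised it on its own. The energies are the RGD1 data set's own, at B3LYP-D3/TZVP; the set assigned the saddle point to this reaction with a trained classifier and reports no path followed from it at a DFT level; bond orders and charges are ours, at B3LYP-D3(BJ)/def2-SVP on the data set's geometries. For the climb the calculation gives a 97.2 kcal/mol barrier in electronic energy at B3LYP-D3/TZVP in the gas phase (above the reactant as the data set optimised it on its own). Between the two sides it gives a 34.9 kcal/mol reaction energy in electronic energy at B3LYP-D3/TZVP in the gas phase (between the molecules of the two sides, each as the data set optimised it on its own). For the way back we find a reverse barrier in electronic energy at B3LYP-D3/TZVP in the gas phase (above the separate products, each as the data set optimised it on its own) that comes to 62.3 kcal/mol.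

We go through the items one at a time. On the barrier: the blind forecast of 85.0 kcal/mol for the barrier in electronic energy at B3LYP-D3/TZVP in the gas phase (above the reactant as the data set optimised it on its own) came out 12.2 kcal/mol too low. On the forming bond to hydrogen: the blind forecast of 1.45 Å for C4-H8 at the transition state came out 0.12 Å too long, which counts as a hit. On the bond between the methylene carbon and the carbonyl carbon: the forecast of 2.05 Å for C6-C1 came out 0.30 Å too long. On the look of the saddle point: the blind forecast that the transition state would be central holds: the saddle point is central.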